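As drawn, the reactant `[CH2:3]=[CH:6][CH2:9][O:8][c:2]1[cH:5][cH:10][cH:7]c(-c2cccc(F)c2)c1` carries an allyl group on O8, and O8 sits on the ring carbon C2. The chain runs from O8 through the methylene carbon C9 to C6 and ends at the terminal methylene carbon C3. C5, the ring neighbour of C2, bears a hydrogen and no substituent, as do C10 and C7 beyond it. The only other group on this ring is a fluorophenyl group, on an unlabelled carbon that is bonded to C7, meta to C2 and para to C5. In the product `[CH2:9]=[CH:6][CH2:3][C@@H:5]1[CH:10]=[CH:7]C(c2cccc(F)c2)=C[C:2]1=[O:8]` the ring has become a dienone: C2 carries the carbonyl oxygen O8, and C5 is a saturated carbon with one hydrogen and an allyl group bound through C3. C9 is now the terminal methylene carbon of that allyl group.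

One bond forms, C5-C3, and one breaks, O8-C9. C2-O8, C9-C6 and C10-C7 rise to double bonds, while C5-C2, C5-C10 and C6-C3 drop to single bonds.

The step drawn here, read from left to right, is a Claisen-type [3,3]-sigmatropic rearrangement of an allyl vinyl or allyl aryl ether, sulfide or amine.

The transition state has the shape of a boat: six of the eight labelled atoms (C3, C6, C9, O8, C2, C5) form its ring, and a bond that changes lies outside it.

From the structures one would expect a costly step, because the ring should lose its aromatic stabilization on the way to the dienone. The forecaster reasoned that the boat should add to that cost through eclipsing and poorer overlap between C3 and C5. The forecaster argued that the fluorophenyl group should matter little, and that its inductive pull should nudge the barrier up marginally. The forecaster thought the carbon-oxygen bond weaker and more polarized than the forming carbon-carbon bond, so that O8-C9 should run ahead of C5-C3. The forecaster judged that the transition state should lie late, because the dienone should be higher in energy than the ether. The forecaster pictured a single stage through one saddle, with no intermediate.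

Two conventions apply to everything that comes next. Barriers are counted from the minimum at the reactant end of the path; unless something else is named they are given in electronic energy, in the gas phase, at B3LYP-D3(BJ)/def2-SVP. The charges are IAO charges and the bond orders are of Wiberg's kind, in the IAO basis.

Where along the path does the top of the climb stand? The transition state comes at 53% of the stretch of the path in which the bonds change. The contacts to inspect there are O8-C9, the ether bond that the allyl group must leave, and C5-C3, the link between the ring carbon and the allyl terminus. At 53% of the stretch of the path in which the bonds change the electronic energy at B3LYP-D3(BJ)/def2-SVP in the gas phase is 37.5 kcal/mol above the minimum at the reactant end of the path, with C5-C3 at 2.26 Å (bond order 0.35), O8-C9 at 2.20 Å (0.25).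

That summit gives the step its height: the calculation assigns a barrier of 37.5 kcal/mol in electronic energy above the minimum at the reactant end of the path at B3LYP-D3(BJ)/def2-SVP in the gas phase. Beside it stands a barrier of 44.6 kcal/mol in electronic energy above the minimum at the reactant end of the path at ωB97M-V/def2-TZVP//B3LYP-D3(BJ)/def2-SVP in the gas phase. On the height of the climb, the blind forecast of 38.0 kcal/mol for the barrier in electronic energy above the minimum at the reactant end of the path at B3LYP-D3(BJ)/def2-SVP in the gas phase came out 0.5 kcal/mol too high, which counts as a hit.

Each of the two bonds can also be followed across the whole stretch. O8-C9 reaches half of its change at 35% of the stretch of the path in which the bonds change. C5-C3 reaches half of its change at 63% of that stretch. At the saddle itself, O8-C9 is further along than C5-C3 at the transition state. Concerning the sequence, the blind forecast that O8-C9 would change before C5-C3 along the path holds: along the path O8-C9 changes before C5-C3.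

The position of the saddle comes next. The forecast that the transition state would be late does not hold: judged by how far the bond changes have come, the transition state is central.

A further question concerns the number of stages along the way. The forecast that the path would run in one stage holds: along the path the bonds change in one stage.

The same two bonds are worth a second look near the close of the stretch: at 97% of the stretch of the path in which the bonds change the electronic energy at B3LYP-D3(BJ)/def2-SVP in the gas phase is 22.7 kcal/mol above the minimum at the reactant end of the path, with C5-C3 at 1.66 Å (bond order 0.87), O8-C9 at 2.56 Å (0.02). At 97% of that stretch the path is not yet at its end: the energy there lies 11.4 kcal/mol above the minimum at the product end of the path. The step has an 11.3 kcal/mol reaction energy in electronic energy between the minima at the two ends of the path at B3LYP-D3(BJ)/def2-SVP in the gas phase.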